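Look at the structures as drawn, everyone: `c1(C(=O)O)c[n:1]c2n(c(=O)[nH]c2c1)-c1ccccc1F.[Br:2][CH2:3]c1ccc(F)cc1>>c12c([n+:1](cc(c1)C(O)=O)[CH2:3]c1ccc(F)cc1)n(-c1ccccc1F)c([nH]2)=O.[Br-:2]`. What stands next to the reacting atoms? N1 is a ring nitrogen with two ring carbons beside it. One of these carries a hydrogen, and the other is a fusion carbon bearing the nitrogen with the fluorophenyl group. The carboxylic acid group stands on the ring carbon bonded to that hydrogen-bearing neighbour. And C3? It is a methylene carbon with Br2 on one side and a fluorophenyl ring on the other. Which bonds change? N1-C3 forms and C3-Br2 breaks. In the product N1 carries a formal positive charge and Br2 is a bromide ion.

The drawing shows a halide displacement at carbon by a pyridine-type nitrogen.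

So how high is the barrier, and what exactly do you mean by that number? Which kind of energy do you take, and from where do you count?

Before any number, one convention: gas-phase electronic energy is meant, measured from the separate molecules, where nothing else is named. The source of both geometries and energies is OrbMol v2, a neural network potential.

On that convention, this step has a barrier of 27.6 kcal/mol, in electronic energy, above the separate molecules. One initial conformer stands behind the barrier.

Now change the kind of energy. In the treatment of low modes after Grimme, each vibration's entropy lies between that of a harmonic oscillator and that of a free rotor, nearer the rotor the softer the vibration, while zero-point energy and enthalpy stay harmonic. Moving to free energy, you get a barrier of 41.9 kcal/mol, in free energy (298 K, 1 atm, Grimme's treatment of low modes), above the separated molecules. In free energy, the barrier from the isolated molecules lies 14.3 kcal/mol higher than in electronic energy.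

From where is the barrier counted? The two partners offer you a second reference. The same saddle point now stands at a barrier of 36.3 kcal/mol, in electronic energy, above the partners' complex. The electronic barrier is 8.7 kcal/mol higher from the two partners' complex than from the isolated molecules. And the free-energy counterpart is a barrier of 36.6 kcal/mol, in free energy, above the complex of the two partners. The potential mimics ωB97M-V/def2-TZVPD.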